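`CC(C)(C)/[CH:5]=[CH:6]/C(=[OH+])/[CH:4]=[CH:9]/F`

A tert-butyl group sits on C5 and a fluorine atom on C9 in `CC(C)(C)/[CH:5]=[CH:6]/C(=[OH+])/[CH:4]=[CH:9]/F>>CC(C)(C)[C@@H:5]1[CH+:6]C(O)=[CH:4][C@H:9]1F`. Each of these two carbons also carries one hydrogen. C6 and C4 carry one hydrogen each, and both are bonded to the same unlabelled carbon, which bears the oxygen. That oxygen carries a hydrogen and the formal positive charge of the reactant.

As drawn, from left to right, this step is a Nazarov cyclisation.

What is the reactant, atom by atom? It is an open chain of five carbons: C5, C6, the oxygen-bearing carbon, C4 and C9. The tert-butyl group and the fluorine atom stand at its two ends. Double bonds join C5 to C6 and C4 to C9, and the protonated carbonyl group lies between these two double bonds.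

Which bonds change? C5 and C9 are the terminal carbons of the chain, so a ring closes when C5-C9 forms. C5-C6 drops to a single bond. C4-C9 drops to a single bond. One new bond appears in this step, and the drawn structures show none that breaks.

What does the product look like? It is a ring of five carbons, with the tert-butyl group and the fluorine atom on adjacent ring atoms. In this structure C5 has four single bonds, to its hydrogen, the tert-butyl group, C6 and C9. C9 likewise has four single bonds, to its hydrogen, the fluorine atom, C4 and C5. Both carbons are stereocentres, each drawn with a defined configuration.

Where does the formal charge stand at the product end? The oxygen is now a neutral hydroxyl group on its ring carbon. That carbon has a double bond to C4 and a single bond to C6. C6 bears the formal positive charge, and it keeps its one hydrogen.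

What flanks the new bond? One end, C5, bears the tert-butyl group and has C6 as its ring neighbour. The other end, C9, bears the fluorine atom and has C4 as its ring neighbour.

Energies are electronic, at B3LYP-D3(BJ)/def2-SVP in the gas phase, counted from the minimum at the reactant end of the path; how far a bond has come means the share made of its change in Wiberg bond order between the path's two ends. The step has a barrier of 22.3 kcal/mol and a reaction energy of +15.3 kcal/mol. At the saddle point C5-C9 measures 1.96 Å (bond order 0.48). At the saddle point the forming bond has come 52% of its way; its class, 139 steps computed alike, has a median of 41%, with eight of ten from 33% to 51%: this step lies at the upper edge of that span, within a point of its end. Halved at the median of their reaction energies, -5.5 kcal/mol, these steps show a median of 36% at the saddle points of the half with the lower reaction energies and of 46% in the other half: in this class the bonds have come less far at the saddle points of the steps with the lower reaction energies; this step is of the half with the higher reaction energies. Three classes, computed alike and ordered by their median reaction energies, each with that median and, behind it, the median of how far the bonds have come at its saddle points: 231 steps of the kind a diimide reduction of an alkene: -71.4 kcal/mol, 21%; 138 steps of the kind a six-electron ring closure of a dienylketene to a cyclohexa-2,4-dienone: -29.2 kcal/mol, 27%; this step's own class, 139 steps: -5.5 kcal/mol, 41%. On a next step of this step's class allow for 10 points to either side of the class's median: eight of ten or more of its steps lie within that; less far the lower that next step's reaction energy.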